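`C[N+:8]([B-:3](F)(F)[CH2:7][C:5](c1ccco1)=[CH2:2])=[CH2:1]>>C[N:8]([B:3](F)F)[CH2:1][CH2:2][C:5](c1ccco1)=[CH2:7]`

`C[N+:8]([B-:3](F)(F)[CH2:7][C:5](c1cccc(C#N)c1)=[CH2:2])=[CH2:1]>>C[N:8]([B:3](F)F)[CH2:1][CH2:2][C:5](c1cccc(C#N)c1)=[CH2:7]`

The pair shown is made of two reactions of a single class: each time, from left to right as drawn, a transfer of the allyl group from boron to the imine carbon within the adduct of an allylborane with an imine, over a ring of six, giving an aminoborane.

Notes to self, straight from the drawings. The 2-furyl member and the 3-cyanophenyl member share the same reacting skeleton, with the same labels. On the left-hand side of each stands the adduct. N8 carries a methyl group and a positive formal charge, has a double bond to the methylene carbon C1, and is bonded to B3. B3 carries two fluorines and a negative formal charge, and is bonded to the methylene carbon C7. C7 is joined to C5, and C5 has a double bond to the terminal methylene C2.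

On the right-hand side of each stands the aminoborane, with both formal charges gone. C2-C1 is the new bond, and it gives the chain N8, C1, C2, C5. C7-B3 is lost, which leaves C7 as the terminal methylene. C5-C7 rises to a double bond. C2-C5 drops to a single bond, and N8-C1 drops to a single bond.

The one group changed is the one on C5. In the 2-furyl member it is a furan ring, bound through the ring carbon next to the oxygen. In the 3-cyanophenyl member it is a benzene ring with a cyano group meta to the point of attachment. On both sides the group sits directly on C5, an atom whose bonds change, and C5 lies next to C2 and C7. The cyano group stands further off, out on its ring.

For both members the reaction energy is taken between the reactant and the product, each at its lowest located minimum, right-hand side less left-hand side; the four reaction energies are electronic energies, computed for the gas phase; lower means further towards the negative; at 1.0 kcal/mol or less apart, two reaction energies are too close to call; at neither level is a structure relaxed again: reactants and products stand as optimised at B3LYP-D3(BJ)/def2-SVP.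

The 2-furyl member's reaction energy at B3LYP/def2-SVP amounts to -22.2 kcal/mol, the 3-cyanophenyl member's to -23.4 kcal/mol; the 3-cyanophenyl member's reaction energy is the lower of the two, by 1.2 kcal/mol.

Taken at B3LYP-D3(BJ)/def2-SVP, the reaction energy is -23.4 kcal/mol in the 2-furyl member's case and -24.0 kcal/mol in the 3-cyanophenyl member's; the two differ by 0.6 kcal/mol: too close to call.

On paper, the 3-cyanophenyl member's reaction forwards and the 2-furyl member's backwards add up to an exchange, whose energy is the 3-cyanophenyl member's reaction energy less the 2-furyl member's.

Putting B3LYP-D3(BJ)/def2-SVP in place of B3LYP/def2-SVP shifts the 2-furyl member's reaction energy by -1.2 kcal/mol and the 3-cyanophenyl member's by -0.6 kcal/mol; with its sign, the difference is -1.2 kcal/mol before and -0.6 kcal/mol after the change, 0.6 kcal/mol apart.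

From 134 reactions of this class 182 pairs were formed and counted: a reaction energy shifts by 0.6 kcal/mol in the median, a difference by 0.6 kcal/mol (sizes only); eight in ten differences change by 1.5 kcal/mol at most; 123 pairs can be ranked at B3LYP/def2-SVP, and at B3LYP-D3(BJ)/def2-SVP the ranking is unchanged in 85, reversed in 3 and lost, as too close, in 35; the pairs counted for the class include this pair.

If a further pair from the class is to be judged, the difference at B3LYP/def2-SVP serves as the estimate at B3LYP-D3(BJ)/def2-SVP, to within 1.5 kcal/mol eight times out of ten; in 85 of the 123 ranked pairs the lower member stays the same; for a single reaction energy the median shift, 0.6 kcal/mol, is not above the 0.6 kcal/mol by which a difference changes; the counts compare one setting with the other and give no verdict on either level.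

The rule, applied to this pair, misses by 0.6 kcal/mol, within the 1.5 kcal/mol allowed; and a ranking is possible at B3LYP/def2-SVP (the 3-cyanophenyl member lower) but not at B3LYP-D3(BJ)/def2-SVP.

How often such an estimate holds was counted on some computed cases of the class; for further cases it may hold less often.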